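`FC(F)(F)[c:6]1[n:9][n:3][n:8](-c2ccoc2)[n:4]1`

A trifluoromethyl group stands on C6 and a furan ring on N8 of the reactant `FC(F)(F)[c:6]1[n:9][n:3][n:8](-c2ccoc2)[n:4]1`. The central ring has five members: one carbon and four nitrogen atoms. Within it, C6 lies between N4 and N9, while N8 lies between N3 and N4. The reaction as drawn is `FC(F)(F)[c:6]1[n:9][n:3][n:8](-c2ccoc2)[n:4]1>>FC(F)(F)[C:6]#[N+:4][N-:8]c1ccoc1.[N:9]#[N:3]`. The step drawn here, read from left to right, is a loss of dinitrogen from a 2,5-disubstituted tetrazole to a nitrile imine. Two ring bonds break, C6-N9 and N8-N3. The atoms N3 and N9 leave as `N#N`. The remaining chain of C6, N4 and N8 keeps both substituents in `FC(F)(F)[C:6]#[N+:4][N-:8]c1ccoc1`. In that drawing, C6 and N4 share a triple bond, N4 bears a formal positive charge and N8 a formal negative one.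

From the structures alone, one would expect a demanding climb. The forecaster reasoned that the ring must give up its aromatic stabilisation before the triple bond of dinitrogen offers any return. The trifluoromethyl group was thought to have a small net effect on the barrier. The furan ring should spread the negative charge at N8, and that should lower both the barrier and the energy of the product. For the overall balance, the forecaster argued that the gain from dinitrogen would compete with the loss of the aromatic ring. The forecaster reasoned that the nitrile imine would be a reactive dipole without such stabilisation. An uphill balance would be the outcome.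

From here on, energies are given in electronic energy at ωB97M-V/def2-TZVP//B3LYP-D3(BJ)/def2-SVP in the gas phase, unless something else is named, and a barrier is counted from the reactant at its lowest located minimum. For the climb to the saddle point, the calculation finds a barrier of 48.1 kcal/mol in electronic energy above the reactant at its lowest located minimum at ωB97M-V/def2-TZVP//B3LYP-D3(BJ)/def2-SVP in the gas phase. The blind forecast of 38.0 kcal/mol for the barrier in electronic energy above the reactant at its lowest located minimum at ωB97M-V/def2-TZVP//B3LYP-D3(BJ)/def2-SVP in the gas phase came out 10.1 kcal/mol too low.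

The same structures can be taken through other levels of theory. Side by side, on the geometries optimised at B3LYP-D3(BJ)/def2-SVP, the saddle point's and those of the minima on both sides, the barrier in electronic energy above the reactant at its lowest located minimum in the gas phase comes to 39.6 kcal/mol at B3LYP-D3(BJ)/def2-SVP, 39.2 kcal/mol at B3LYP-D3(BJ)/6-31G(d), 47.3 kcal/mol at M06-2X/def2-TZVP, 48.7 kcal/mol at PBE0-D3(BJ)/def2-SVP and 48.1 kcal/mol at ωB97M-V/def2-TZVP. Each shift below is taken against the level of the geometries. In electronic energy in the gas phase, the change from B3LYP-D3(BJ)/def2-SVP to B3LYP-D3(BJ)/6-31G(d)//B3LYP-D3(BJ)/def2-SVP moves the barrier, counted from the reactant at its lowest located minimum, by 0.4 kcal/mol, which counts as about the same. In electronic energy in the gas phase, the change from B3LYP-D3(BJ)/def2-SVP to M06-2X/def2-TZVP//B3LYP-D3(BJ)/def2-SVP raises the barrier, counted from the reactant at its lowest located minimum, by 7.7 kcal/mol. In electronic energy in the gas phase, the change from B3LYP-D3(BJ)/def2-SVP to PBE0-D3(BJ)/def2-SVP//B3LYP-D3(BJ)/def2-SVP raises the barrier, counted from the reactant at its lowest located minimum, by 9.1 kcal/mol.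

Beyond the saddle point, the path runs on to the products. The step ends with a 20.8 kcal/mol reaction energy in electronic energy between the minima at the two ends of the path at ωB97M-V/def2-TZVP//B3LYP-D3(BJ)/def2-SVP in the gas phase. The calculation also reports an 18.6 kcal/mol reaction energy in electronic energy between the minima at the two ends of the path at B3LYP-D3(BJ)/def2-SVP in the gas phase. The separated products show a 22.3 kcal/mol reaction energy in electronic energy between the separate, relaxed molecules of the two sides at ωB97M-V/def2-TZVP//B3LYP-D3(BJ)/def2-SVP in the gas phase. The blind forecast of 12.0 kcal/mol for the reaction energy in electronic energy between the separate, relaxed molecules of the two sides at ωB97M-V/def2-TZVP//B3LYP-D3(BJ)/def2-SVP in the gas phase came out 10.3 kcal/mol too low.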